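`C[C:3]1=[C:9](C2CCCC2)[CH2:7][C:4](=[O:1])[CH2:5]1>>C[C:3]([C:9](C1CCCC1)=[CH2:7])=[CH2:5].[C-:4]#[O+:1]`

`C[C:3]1=[C:9](Cl)[CH2:7][C:4](=[O:1])[CH2:5]1>>C[C:3]([C:9](Cl)=[CH2:7])=[CH2:5].[C-:4]#[O+:1]`

As drawn, from left to right, either reaction is a cheletropic loss of carbon monoxide from a cyclic ketone to a diene.

The single change between the two structures is the group on C9: the cyclopentyl member carries a saturated five-membered carbocycle there, attached through one of its ring carbons, and the chloro member carries a chlorine atom. All else is common to both. Each reactant is a five-membered cyclic ketone with the ring atoms C3, C9, C7, C4 and C5. The carbonyl carbon C4 is doubly bonded to O1 and flanked by the methylene carbons C7 and C5. The ring double bond joins C9 to C3, which bears a methyl group. In both reactions C7-C4 and C5-C4 break, and the drawing marks no new bond between atoms that were unbonded. C9-C3 drops to a single bond, C7-C9 rises to a double bond, C3-C5 rises to a double bond, and C4-O1 rises to a triple bond. C9 is an end of neither breaking bond: it stands next to C7, an atom that loses its bond to C4, and two bonds away from C4 itself. The products are carbon monoxide, made up of C4 and O1, and an open-chain conjugated diene with C7 and C5 as its terminal methylene carbons, the varied group on C9 and the methyl group on C3.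

Every barrier below is computed at B3LYP-D3(BJ)/def2-SVP in the gas phase; which barrier is the lower is said only for gaps over 1.0 kcal/mol; either member's barrier starts from the reactant at its lowest located minimum; each structure is optimised at B3LYP-D3(BJ)/def2-SVP, and the harmonic frequencies are computed on it at the same level; for the free energies every molecule counts as an ideal gas at 1 atm and 298.15 K. In electronic energy the calculation gives 56.4 kcal/mol for the cyclopentyl member and 55.9 kcal/mol for the chloro member; at 0.5 kcal/mol apart the two are too close to call. In free energy, the cyclopentyl member has a barrier of 54.3 kcal/mol and the chloro member one of 53.0 kcal/mol: the two lie 1.3 kcal/mol apart, and the chloro member has the lower barrier. The change from electronic energy to free energy moves the cyclopentyl member's barrier by -2.1 kcal/mol and the chloro member's by -2.9 kcal/mol: the gap (the chloro member's barrier less the cyclopentyl member's) goes from -0.5 kcal/mol to -1.3 kcal/mol and so moves by 0.8 kcal/mol. Among 320 counted pairs that 264 reactions of the class form, 3.0 kcal/mol is the median size of a barrier's move and 0.3 kcal/mol that of a gap's; eight of ten gaps move by 0.8 kcal/mol or less; 131 of the pairs have a gap that is called in electronic energy: in free energy the order is kept in 111 of these, turned round in none and too close to call in 20; this pair is one of those counted. Should a further pair of this class come up, what the gap is in electronic energy serves as the estimate in free energy, and 0.8 kcal/mol is what eight of ten keep within; a barrier by itself moves by 3.0 kcal/mol in the median, at least twice as far as a gap (0.3 kcal/mol); these numbers leave aside how near the harmonic treatment comes to the truth. For this pair the gap's move is 0.8 kcal/mol: within the 0.8 kcal/mol of eight in ten; in electronic energy the two are too close to call; in free energy the chloro member has the lower barrier.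

How often such an estimate holds was counted on some computed cases of the class; for further cases it may hold less often.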